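`C[C@@:9]1(c2ccncc2)[CH2:2][CH:6]=[N:4]1>>C/[C:9](c1ccncc1)=[N:4]\[CH:6]=[CH2:2]`

`C[C@@:9]1(C2OCCO2)[CH2:2][CH:6]=[N:4]1>>C/[C:9](C1OCCO1)=[N:4]\[CH:6]=[CH2:2]`

The two reactions drawn here belong to one class: read from left to right, each is a four-electron ring opening of a 1-azetine.

The 4-pyridyl member and the 1,3-dioxolan-2-yl member share one four-membered ring of three carbons and one nitrogen, and that ring carries a carbon-nitrogen double bond. The ring runs through N4, C6, C2 and C9: N4 is double-bonded to C6, C6 bears one hydrogen, C2 is a methylene carbon, and C9 is a quaternary carbon joined back to N4. C9 carries a methyl group in both members. In both reactions C2-C9 breaks, and no bond forms between atoms that were unconnected. C2-C6 rises to a double bond, N4-C9 rises to a double bond, and C6-N4 drops to a single bond. The one group that is changed stands directly on C9, a reacting atom that gives up its bond to C2. In the 4-pyridyl member this group is a pyridine ring, joined to C9 through the carbon opposite the ring nitrogen. In the 1,3-dioxolan-2-yl member it is a saturated dioxolane ring, joined to C9 through the carbon between its two oxygens. Each product is an open-chain azadiene with a terminal methylene at C2, and C9 keeps the methyl group and the group of its member.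

One set of geometries, from the gas phase, serves both media; which barrier is the lower is said only for gaps over 1.0 kcal/mol; the two barriers have the same kind of zero: the reactant at its lowest located minimum; the numbers compared are electronic energies at B3LYP-D3(BJ)/def2-SVP.

The 4-pyridyl member comes to a barrier of 31.6 kcal/mol in the gas phase, the 1,3-dioxolan-2-yl member to one of 37.4 kcal/mol: the two lie 5.8 kcal/mol apart, and the 4-pyridyl member has the lower barrier.

In a conductor-like polarizable continuum model of toluene, the 4-pyridyl member has a barrier of 32.0 kcal/mol and the 1,3-dioxolan-2-yl member one of 37.7 kcal/mol; the 4-pyridyl member's is the lower by 5.7 kcal/mol.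

The barriers move by +0.4 kcal/mol for the 4-pyridyl member and by +0.3 kcal/mol for the 1,3-dioxolan-2-yl member between the gas phase and the conductor-like model of toluene; the gap, the 1,3-dioxolan-2-yl member's barrier less the 4-pyridyl member's, goes from +5.8 kcal/mol to +5.7 kcal/mol: a move of 0.1 kcal/mol.

With 399 pairs of 336 reactions of this class counted, a single barrier moves by a median of 0.2 kcal/mol, the gap of a pair by a median of 0.2 kcal/mol, signs left aside; eight of ten gaps stay within 0.5 kcal/mol; among the 266 pairs with a called gap in the gas phase the order is the same in the conductor-like model of toluene for 256, the other way round for none and too close to call for 10; this pair is one of those counted.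

When a further pair of the class is taken up, the gap in the gas phase stands for the gap in the conductor-like model of toluene, give or take 0.5 kcal/mol in eight cases of ten; the barriers themselves move no further in this class: 0.2 kcal/mol in the median against 0.2 kcal/mol; these numbers are on the change of medium alone, not on how true the continuum model is.

The gap of this pair moves by 0.1 kcal/mol, which lies within the 0.5 kcal/mol that covers eight cases of ten; the order of the two holds, with the 4-pyridyl member the lower in the gas phase as in the conductor-like model of toluene.

How often such an estimate holds was counted on some computed cases of the class; for further cases it may hold less often.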